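Let us put the step on the board: `COC(=O)C[N+:5](=[CH2:1])[O-:2].C[C:8](CO)=[CH2:3]>>COC(=O)C[N:5]1[CH2:1][C@@:8](C)(CO)[CH2:3][O:2]1`. On the left, C1 is a bare methylene end on N5, and N5 holds the formal positive charge. O2 holds the formal negative charge, and a methylene links N5 to the ester group. In the other partner, C8 carries a methyl group and a hydroxymethyl group, while C3 is a bare methylene end. Two bonds form, C1-C8 and O2-C3, and the product holds a ring of five atoms: N5, C1, C8, C3 and O2. C1-N5 drops to a single bond, and so does C8-C3.

As drawn, from left to right, this step is a 1,3-dipolar cycloaddition of a nitrone to an alkene.

From these structures one would expect the unsubstituted C1 to make the dipole small and reactive. The forecaster reasoned that pairing C1 with the substituted C8 would be the harder arrangement. It expected the trade of two pi bonds for two sigma bonds to release energy, and it expected the new quaternary centre and the lost delocalisation of the dipole to temper that release.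

Before we write any energy on the board, we fix our convention: unless something else is named, an energy here is an electronic energy at ωB97M-V/def2-TZVP on geometries from B3LYP-D3(BJ)/def2-SVP in the gas phase and a barrier is counted from the separated molecules. The calculation finds a barrier of 14.1 kcal/mol above the separated molecules, in electronic energy at ωB97M-V/def2-TZVP//B3LYP-D3(BJ)/def2-SVP in the gas phase. On the height of the saddle point, the blind forecast of 17.0 kcal/mol for the barrier in electronic energy above the separated molecules at ωB97M-V/def2-TZVP//B3LYP-D3(BJ)/def2-SVP in the gas phase proved 2.9 kcal/mol too high.

Now we walk through the kinds of energy. Zero-point energy is the vibrational energy that a molecule keeps even at absolute zero. With that term included, we reach a barrier of 15.8 kcal/mol above the separated molecules, in electronic energy with zero-point energy at ωB97M-V/def2-TZVP//B3LYP-D3(BJ)/def2-SVP in the gas phase. Enthalpy brings us to a barrier of 15.1 kcal/mol above the separated molecules, in enthalpy at ωB97M-V/def2-TZVP//B3LYP-D3(BJ)/def2-SVP in the gas phase. Free energy is the next kind on our list, and there we write down a barrier of 29.2 kcal/mol above the separated molecules, in free energy (harmonic, 1 atm) at ωB97M-V/def2-TZVP//B3LYP-D3(BJ)/def2-SVP in the gas phase. The treatment of the low modes comes next, with a barrier of 29.9 kcal/mol above the separated molecules, in free energy (low modes after Grimme, 1 atm) at ωB97M-V/def2-TZVP//B3LYP-D3(BJ)/def2-SVP in the gas phase. Then we change the standard state, which leaves a barrier of 28.0 kcal/mol above the separated molecules, in free energy (low modes after Grimme, 1 M) at ωB97M-V/def2-TZVP//B3LYP-D3(BJ)/def2-SVP in the gas phase.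

Everything so far counts from the separated molecules. The two partners also meet in a complex at the reactant end of the path, so we can start the count there. From that complex we have a barrier of 20.1 kcal/mol above the complex of the two partners, in electronic energy at ωB97M-V/def2-TZVP//B3LYP-D3(BJ)/def2-SVP in the gas phase. The free-energy count from the same complex stands at a barrier of 22.5 kcal/mol above the complex of the two partners, in free energy (low modes after Grimme, 1 M) at ωB97M-V/def2-TZVP//B3LYP-D3(BJ)/def2-SVP in the gas phase.

Now we look at where the step leads. The path has a -28.6 kcal/mol reaction energy between the minima at the two ends of the path, in electronic energy at ωB97M-V/def2-TZVP//B3LYP-D3(BJ)/def2-SVP in the gas phase. The geometry method gives a -21.7 kcal/mol reaction energy between the minima at the two ends of the path, in electronic energy at B3LYP-D3(BJ)/def2-SVP in the gas phase. The relaxed molecules show a -38.6 kcal/mol reaction energy between the separate, relaxed molecules of the two sides, in electronic energy at ωB97M-V/def2-TZVP//B3LYP-D3(BJ)/def2-SVP in the gas phase. The blind forecast of -27.0 kcal/mol for the reaction energy in electronic energy between the separate, relaxed molecules of the two sides at ωB97M-V/def2-TZVP//B3LYP-D3(BJ)/def2-SVP in the gas phase proved 11.6 kcal/mol too high.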